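Which bonds have to be made and broken in `[H]/N=[CH:1]\[N:4](N)[C:7](N)=[CH2:8]>>[H]/N=[CH:1]\[CH2:8]/[C:7](N)=[N:4]/N`, and how high is the barrier of this step? What changes in this step is this: a carbon-carbon bond forms, a carbon-nitrogen bond breaks, a carbon-nitrogen single bond becomes a double bond and a carbon-carbon double bond becomes a single bond; the class of this step holds steps that start from one molecule, taken from two public data sets and computed anew, that share one pattern of such changes with it. Membership goes by the changing bonds and by which of them share an atom, not by what else the molecule bears; the largest member has 10 non-hydrogen atoms.

C1-C8 has to be made and N4-C1 has to be broken. The reactant is a single open-chain molecule built round N4, a nitrogen with three neighbours: C1, C7 and the nitrogen of an amino group. C1 is a carbon that carries one hydrogen and a double bond to an imine nitrogen, which bears a hydrogen of its own. C7 carries a second amino group and a double bond to C8, a methylene end with two hydrogens. The chain from C1 to C8 runs over N4 and C7, and these four are the reacting atoms. At the saddle point they form a ring of four atoms. As N4-C1 breaks and C1-C8 forms, N4-C7 rises to a double bond and C7-C8 drops to a single bond. In the product, C1 bears C8 in place of N4. C8 is now a methylene group linking C1 and C7, C7 bears its amino group and a double bond to N4, and N4 has two neighbours, C7 and the nitrogen of its amino group.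

The two barriers are taken from the minimum at the reactant end of the path; one level serves throughout, B3LYP-D3(BJ)/def2-SVP, for geometries and harmonic frequencies too; free energies are for an ideal gas at 1 atm, 298.15 K; in this class one molecule passes through the saddle point. To the electronic barrier are added the changes in zero-point energy and thermal enthalpy and the entropy term, which is minus the temperature times the change in entropy. In electronic energy the barrier is 47.8 kcal/mol, in free energy 45.8 kcal/mol: this step's correction comes to -2.0 kcal/mol. Counted over 194 of the class's steps, the correction has a median of -1.7 kcal/mol; the middle four fifths reach from -3.4 kcal/mol to -0.6 kcal/mol; the step told here lies inside that range. A margin of 1.7 kcal/mol around the electronic barrier less 1.7 kcal/mol took in at least four in five of these steps: keep it for a further step. The rule's answer for this step is 46.1 kcal/mol, the calculated barrier 45.8 kcal/mol; they part by 0.3 kcal/mol: inside the margin.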